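Two bonds have to be made in `O=C[C:7]([CH:4]=[CH2:2])=[CH2:1].c1ccc([CH:3]=[S:8])cc1>>O=C[C:7]1=[CH:4][CH2:2][C@H:3](c2ccccc2)[S:8][CH2:1]1`: C2-C3 and C1-S8. As drawn, from left to right, this step is a hetero-Diels-Alder reaction of a diene with a thiocarbonyl compound. No connection between two atoms is gone on the product side. Instead, C2-C4, C7-C1 and C3-S8 each drop to a single bond, and C4-C7 rises to a double bond. The diene `[CH2:2]=[CH:4][C:7](=[CH2:1])C=O` is a chain of four carbons in the sequence C1, C7, C4, C2, with its two double bonds joined through the single bond C4-C7. C1 and C2 are its methylene ends, C4 carries one hydrogen, and C7 carries the formyl group. The partner `[S:8]=[CH:3]c1ccccc1` is thiobenzaldehyde: C3 carries a phenyl group and one hydrogen, and it is doubly bonded to S8. The product `O=C[C:7]1=[CH:4][CH2:2][C@H:3](c2ccccc2)[S:8][CH2:1]1` is a six-membered ring of five carbons and one sulfur. In this ring S8 stands between C1 and C3, with two carbon neighbours, and C2 links C4 to C3. C3 is a stereocentre in the product, drawn as a single configuration. The formyl group now stands on the one carbon-carbon double bond of the ring. Electronic energies in the gas phase are used throughout; reaction energies are differences between the separate, relaxed molecules of the two sides; the geometries come from B3LYP-D3(BJ)/def2-SVP and stay the same at both levels. From B3LYP-D3(BJ)/def2-SVP to B3LYP-D3(BJ)/def2-TZVP this step's reaction energy goes from -40.0 kcal/mol to -36.1 kcal/mol: a shift of +3.9 kcal/mol. Within the class, over 160 counted steps, the same change of level shifts the reaction energy by +5.4 kcal/mol in the median, by +4.4 kcal/mol to +6.3 kcal/mol in eight of ten; among those counted, this step lies under that span. With a further step of this class in hand, the class's rule gives that step's reaction energy at B3LYP-D3(BJ)/def2-TZVP as the one at B3LYP-D3(BJ)/def2-SVP plus 5.4 kcal/mol, usually to within 1.0 kcal/mol, as far as that span reaches from the median; the margin is on the shift between the two levels alone, not on how accurate either level is. This step by the rule: -40.0 kcal/mol plus 5.4 kcal/mol comes to -34.6 kcal/mol, where B3LYP-D3(BJ)/def2-TZVP gives -36.1 kcal/mol; the difference, 1.5 kcal/mol, is outside the margin; without the median shift the two values lie 3.9 kcal/mol apart.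

How often such an estimate holds was counted on some computed cases of the class; for further cases it may hold less often.

With the geometries unchanged, a better level, ωB97M-V/def2-TZVP, gives this step a reaction energy of -44.3 kcal/mol.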